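Student: What has to happen to the bonds in `C[O:6][C:2][CH2:1]c1ncco1>>C[O:6]/[CH:2]=[CH:1]\c1ncco1`, and how high is the barrier for it?

H1-C2 has to be made and H1-C1 has to be broken. As drawn, from left to right, this step is a 1,2-shift of hydrogen in a singlet carbene.

Take the left side of the arrow. The carbene centre is C2, a carbon with two neighbours and no hydrogen: O6 on one side and C1 on the other. O6 in turn carries a methyl group, and the substituent on C2 is a methoxy group. C1 is a methylene carbon with two hydrogens, H1 and one unnamed hydrogen. Its other two bonds go to C2 and to a carbon of a five-membered ring. That ring holds one nitrogen, one oxygen and three carbons, and the ring carbon attached to C1 stands between the ring nitrogen and the ring oxygen. The ring atoms carry no labels, and none of their bonds is among those that change. The molecule is neutral, with no formal charge drawn on any atom.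

Now look at where H1 stands. H1 is attached to C1, and C1 is directly bonded to C2, so the hydrogen passes between two neighbouring atoms. The unnamed hydrogen and the ring both stay on C1. O6-C2 is drawn as a single bond on both sides of the arrow, and the methyl group stays on O6.

New in the product are H1-C2 and a carbon-carbon double bond: C1-C2 rises to a double bond. C2 now bears O6 and the former H1, C1 bears the ring and one hydrogen, and the drawing places O6 and the ring on the same side of that double bond.

B3LYP-D3(BJ)/def2-SVP for energies, geometries and harmonic frequencies alike, an ideal gas at 298.15 K and 1 atm; in this class one molecule passes through the saddle point, and barriers count from the reactant at its lowest located minimum. From electronic to Gibbs free energy a barrier adds three changes: zero-point energy, thermal enthalpy, and entropy times minus the temperature. In electronic energy 21.8 kcal/mol, in free energy 20.1 kcal/mol: this reaction's correction comes to -1.7 kcal/mol. Over 117 counted reactions of the class: a median of -1.6 kcal/mol, -2.6 kcal/mol to -0.8 kcal/mol for four in five; here it lies inside that range. Taking 1.6 kcal/mol off the electronic barrier of each of these reactions gave the one in free energy to within 1.0 kcal/mol in at least four cases in five: the margin to keep. Here: 21.8 kcal/mol less 1.6 kcal/mol leaves 20.2 kcal/mol, against 20.1 kcal/mol computed: 0.1 kcal/mol apart, inside the margin.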